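The forecaster saw the drawn structures and the bonds that change, and it saw no number of the calculation. It knew the level and the medium, and it knew no energy, no length and no charge.

The step as drawn runs `C/[N+:8]([CH2-:1])=[CH:9]/C.C[C:5](C)=[CH:3][N+](=O)[O-]>>C[N:8]1[CH2:1][C:5](C)(C)[C@@H:3]([N+](=O)[O-])[C@@H:9]1C`. As drawn, from left to right, this step is a 1,3-dipolar cycloaddition of an azomethine ylide to an alkene. Partner A is `[CH2-:1]/[N+:8](C)=[CH:9]\C`, which bears C1, N8 and C9, and partner B is `C[C:5](C)=[CH:3][N+](=O)[O-]`, which bears C3 and C5.

In partner A, the nitrogen N8 carries a methyl group and a formal positive charge. N8 is joined to C1 by a single bond and to C9 by a double bond. C1 is a methylene end with a formal negative charge, and C9 carries one methyl group. In partner B, C3 and C5 are joined by a double bond. The nitro group stands on C3, and C5 carries two methyl groups. Two bonds form, C1-C5 and C9-C3, and they close a five-membered ring with N8 in it. C9-N8 drops to a single bond, and C3-C5 drops to a single bond.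

The forecaster reasoned that the nitro group would polarize the alkene and leave C5 as the electrophilic end. It expected C1 to be the most nucleophilic end of the dipole and to reach toward C5. It thought that C9 would trail toward C3, because the nitro group should take up the negative charge on C3. The forecaster concluded that C1-C5 should be clearly shorter than C9-C3 at the transition state. The forecaster reasoned that the two methyl groups on C5 would work against the step and push the barrier up. It expected the high reactivity of the dipole to keep that push in check. The forecaster concluded that a reactive dipole and a large release of energy on closing the ring should give an early transition state. Both forming bonds were expected to be still long there.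

Now the computed saddle point, starting at the methylene end. The optimised structure has C1-C5 measuring 2.41 Å at the transition state. The forecast of 2.25 Å for C1-C5 is 0.16 Å shorter than the calculated value. At the methyl-bearing end of the dipole, the same structure has C9-C3 measuring 2.71 Å. The forecast of 2.60 Å for C9-C3 is 0.11 Å shorter than the calculated value and counts as a hit. For scale, the finished ring has C1-C5 measuring 1.56 Å at the product end of the path and C9-C3 measuring 1.55 Å. The path has a single stage, and the saddle point on it has a single imaginary frequency of 198i cm-1.

Next comes the price of reaching that structure. Unless something else is named, barriers are counted from the separated molecules and given in electronic energy, in the gas phase, at ωB97M-V/def2-TZVP//B3LYP-D3(BJ)/def2-SVP. Each partner pays to take on its shape at the saddle point, and the electronic distortion energy of partner A at B3LYP-D3(BJ)/def2-SVP in the gas phase, 4.9 kcal/mol, is smaller than that of partner B, 7.2 kcal/mol. Against that cost stands an electronic interaction energy of -21.5 kcal/mol between the two distorted partners at the transition state at B3LYP-D3(BJ)/def2-SVP in the gas phase. The whole step comes with a -73.0 kcal/mol reaction energy at ωB97M-V/def2-TZVP//B3LYP-D3(BJ)/def2-SVP in the gas phase, in electronic energy, between the separate, relaxed molecules of the two sides. From the complex of the two partners, the climb comes to a barrier of 2.7 kcal/mol at ωB97M-V/def2-TZVP//B3LYP-D3(BJ)/def2-SVP in the gas phase, in electronic energy, above the complex of the two partners. From the separated molecules, the same saddle point comes with a barrier of -4.6 kcal/mol at ωB97M-V/def2-TZVP//B3LYP-D3(BJ)/def2-SVP in the gas phase, in electronic energy, above the separated molecules. The blind forecast of 10.0 kcal/mol for the barrier in electronic energy above the separated molecules at ωB97M-V/def2-TZVP//B3LYP-D3(BJ)/def2-SVP in the gas phase lies 14.6 kcal/mol over the calculated value. Counted from the separated molecules this barrier is negative: the two first bind to a complex 7.3 kcal/mol below them, and the saddle point still lies below where they started.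

One question remains, and it needs two terms: the charges are IAO charges and the bond orders are of Wiberg's kind, in the IAO basis, at B3LYP-D3(BJ)/def2-SVP. At the saddle point, the two new bonds stand at a C1-C5 bond order of 0.27 at the transition state and a C9-C3 bond order of 0.12. Then the bonds already present in the partners: the structure has a C9-N8 bond order of 1.42, a C3-C5 bond order of 1.53 and a C1-N8 bond order of 1.28. Between the two partners, partner A has given up 0.28 e of charge at the transition state, and partner B has taken up 0.28 e of charge at the transition state. The motion across the saddle point divides this way: C1-C5 makes up 86% of the stretching of the two forming bonds in the imaginary mode, and C9-C3 makes up 14% of the stretching of the two forming bonds in the imaginary mode. Bond by bond, C1-C5 has made 23% of its change in bond order at the transition state, and C9-C3 has made 9% of its change in bond order. On average the two forming bonds stand at 16% of their change in bond order. The blind forecast that the transition state would be early holds: the saddle point is early.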